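What could the forecaster see? It saw the structures and the bonds that change, and it saw no number from any calculation. The step is `c1c2c([C@@H]([c:8]3[cH:3][c:11]([O:10][CH2:6][CH:4]=[CH2:5])n[c:1]([n:2]3)SC3CCCC3)C)cccc2ccc1>>C1CCC(C1)S[C:1]1=N[C:11](=[O:10])[C@H:3]([C:8]([C@H](c2cccc3ccccc32)C)=[N:2]1)[CH2:5][CH:4]=[CH2:6]`. In kind, the step is the Claisen rearrangement of an allyl aryl ether.

What can be read off the drawing? The ring of six atoms holds two nitrogens. In the reactant O10 sits on ring carbon C11 and carries the chain C6, C4, C5, with its double bond between C4 and C5. C3 bears a hydrogen and stands between C11 and C8. Two bonds are marked: C5-C3 forms and C6-O10 breaks. In the product O10 is a carbonyl oxygen on C11, and the chain hangs from C3 through C5, with its double bond now between C4 and C6.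

What must be known about the barrier? The forecaster reasoned that breaking up the aromatic ring should cost dearly. It reasoned that a pyrimidine ring should be less aromatic than benzene, which would ease that cost slightly. The forecaster expected the oxygen on C11 to make C3 electron-rich. The thioether at C1 was expected to donate weakly. The forecaster expected the new carbonyl of the product to help as well. Against this, the naphthylethyl group on C8 should hinder the allyl terminus a little. The forecaster reasoned that a somewhat polarised transition state should find no stabilisation in the gas phase. The forecaster concluded that the cost to the ring should outweigh these reliefs.

And the two marked bonds at the saddle point? The forecaster expected C6-O10 to be stretched well beyond its normal length. The forecaster reasoned that C5-C3 should be longer still, because the weak carbon-oxygen bond should give way first and the ring should resist until late. The forecaster thought that the group beside C3 should favour a long forming bond too.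

Now the height of the climb has to be settled by numbers. The neural network potential OrbMol v2 supplied both energies and geometries. Counting starts at the path's first minimum, in gas-phase electronic energy. The calculation finds a barrier of 42.6 kcal/mol. The blind guess of 36.0 kcal/mol for the barrier came out 6.6 kcal/mol too low. A single starting conformer lies behind the barrier.

And the product against the reactant? Next comes a reaction energy of 10.0 kcal/mol from the first minimum to the last.

What bonding does the saddle point carry? The Wiberg bond orders stem from GFN2-xTB. The two marked bonds show a bond order of 0.34 for C5-C3 in the transition state and a bond order of 0.34 for C6-O10. Around the ring stand a bond order of 1.19 for C11-C3, a bond order of 1.23 for C3-C8 and a bond order of 1.23 for N2-C1. The ring also has a bond order of 1.52 for C8-N2. The oxygen on C11 shows a bond order of 1.42 for O10-C11. The allyl chain has a bond order of 1.45 for C4-C6 and a bond order of 1.48 for C5-C4.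

What remains to be asked is how long the two marked bonds are. Take the bond that breaks. The reactant has C6-O10 of length 1.44 Å in the path's first minimum, and the saddle point has C6-O10 at 2.03 Å in the transition state. The forecast of 2.10 Å for C6-O10 lay 0.07 Å too long. Now the bond that forms. The saddle point shows C5-C3 measuring 2.18 Å in the transition structure, and the product shows C5-C3 of length 1.55 Å in the path's last minimum. The blind forecast of 2.30 Å for C5-C3 in the transition state came out 0.12 Å too long. The potential approximates ωB97M-V with def2-TZVPD. A correction fitted to DFT on steps of this kind lowered the energy of the saddle point by three tenths of a kcal/mol.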